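The reactant `CS[C:4](=[S:5])[O:9][c:7]1ccccc1-c1ccccc1` is a thiono compound in which one carbon, C4, carries three groups: a methylthio group, the doubly bonded sulfur S5 and the oxygen O9. O9 joins C4 to C7, a carbon of a benzene ring. The ring position next to C7 bears a phenyl group, so the aryl group on O9 has its second ring beside the reacting carbon. In the drawing, the methyl group stays on its own sulfur and the phenyl group stays on its ring position. The reaction as drawn is `CS[C:4](=[S:5])[O:9][c:7]1ccccc1-c1ccccc1>>CS[C:4]([S:5][c:7]1ccccc1-c1ccccc1)=[O:9]`.

The step drawn here, read from left to right, is a 1,3 shift of an aryl group from oxygen to sulfur in O-aryl thiono compounds.

In the product `CS[C:4](=[O:9])[S:5][c:7]1ccccc1-c1ccccc1`, C7 is bonded to S5, and C4 carries the methylthio group, the sulfur S5 and a doubly bonded O9. Two bonds at C7 are at stake: C7-S5 forms and C7-O9 breaks. In the thiono unit, O9-C4 rises to a double bond and C4-S5 drops to a single bond. C4 thus keeps all three of its neighbours, and C7 exchanges one partner for another. Energies and the place of the transition state lie beyond the drawings and belong to the calculation.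

For these, the level is B3LYP-D3(BJ)/def2-SVP in the gas phase, the energies are given in electronic energy and a barrier is counted from the minimum at the reactant end of the path, unless something else is named. For the changing bonds, the bond orders are of Wiberg's kind, in the IAO basis and the charges are IAO charges. The path has a single stage.

Two distances at C7 are the ones to hold in view, those to S5 and to O9: once 1% of the stretch of the path in which the bonds change lies behind, the electronic energy at B3LYP-D3(BJ)/def2-SVP in the gas phase has come to 17.0 kcal/mol above the minimum at the reactant end of the path; C7-S5 measures 2.63 Å (bond order 0.06), C7-O9 measures 1.47 Å (0.89).

Where does the transition state lie? 49% of the stretch of the path in which the bonds change lies before the transition state. How far have the bond changes come there? Judged by how far the bond changes have come at the transition state, 54% on average (under 40% early, over 60% late), the transition state is central; the per cent of the stretch says where it lies on the way, which is another measure. How high does the transition state stand? The calculation finds a 40.9 kcal/mol barrier in electronic energy above the minimum at the reactant end of the path at B3LYP-D3(BJ)/def2-SVP in the gas phase. Beside it stands a 42.6 kcal/mol barrier in electronic energy above the minimum at the reactant end of the path at ωB97M-V/def2-TZVP//B3LYP-D3(BJ)/def2-SVP in the gas phase.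

On the product side of the transition state, C7-S5 and C7-O9 are again the bonds to look at: once 76% of the stretch of the path in which the bonds change lies behind, the electronic energy at B3LYP-D3(BJ)/def2-SVP in the gas phase has come to 30.0 kcal/mol above the minimum at the reactant end of the path; C7-S5 measures 2.14 Å (bond order 0.83), C7-O9 measures 2.13 Å (0.11).

From the point at 76% of that stretch the energy has 41.6 kcal/mol yet to fall to the minimum at the product end of the path. The calculation gives a reaction energy of -11.6 kcal/mol in electronic energy between the minima at the two ends of the path at B3LYP-D3(BJ)/def2-SVP in the gas phase.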